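`CC(=O)[C:8]#[N+:3][O-:9].CC(C)[C:5]#[CH:4]`

On seeing the structures, the forecaster thought of a ring closure in which a three-atom unit would add across a triple bond through a single saddle point. It reasoned that two pi bonds would be traded for two sigma bonds as the ring closed. The forecaster concluded that the step should release a great deal of energy, and that the saddle point should therefore come early along the path.

What did the forecaster make of the substituents? It reasoned that the acetyl group on C8 should make the three-atom unit more reactive. The forecaster judged that putting the acetyl group next to the isopropyl group on C5 should cost something compared with the other orientation. From these two thoughts it expected a barrier of middling height.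

What about the two new bonds? The forecaster argued that the orbital overlap should be greatest between the two carbon atoms, so that the carbon-carbon contact should be the shorter of the two at the saddle point. It expected the carbon-oxygen contact to be the longer one.

Now the structures as drawn. The reaction is `CC(=O)[C:8]#[N+:3][O-:9].CC(C)[C:5]#[CH:4]>>CC(=O)[c:8]1[n:3][o:9][cH:4][c:5]1C(C)C`, and partner A is `CC(=O)[C:8]#[N+:3][O-:9]`, which bears N3, C8 and O9, and partner B is `[CH:4]#[C:5]C(C)C`, which bears C4 and C5. In partner A the acetyl group stands on C8, which is joined to N3, and N3 bears O9. In partner B the isopropyl group stands on C5, and C4 carries a hydrogen atom. C8-C5 forms and O9-C4 forms, and the product `CC(=O)c1nocc1C(C)C` holds a ring of five atoms. At the transition state the reacting atoms likewise form a ring of five atoms, and the path runs in one stage.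

How long is the carbon-carbon contact at the saddle point? The optimised structure has a C8-C5 distance of 2.26 Å at the transition state, against a C8-C5 distance of 1.44 Å at the product end of the path. On this distance, the blind forecast of 2.20 Å for C8-C5 at the transition state is 0.06 Å shorter than the calculated value and counts as a hit.

And the contact from oxygen to the terminal carbon? Here the geometry shows an O9-C4 distance of 2.38 Å, while the finished ring has an O9-C4 distance of 1.35 Å at the product end of the path. The blind forecast of 2.40 Å for O9-C4 at the transition state is 0.02 Å longer than the calculated value and counts as a hit.

How far have the bonds come in electronic terms? A convention is needed for this: by bond order is meant the Wiberg bond order in the IAO basis, by charge the IAO charge, at B3LYP-D3(BJ)/def2-SVP. The saddle point carries a C8-C5 bond order of 0.26 at the transition state and an O9-C4 bond order of 0.18. Within the two partners it shows a C8-N3 bond order of 2.04, an N3-O9 bond order of 1.48 and a C5-C4 bond order of 2.61. Expressed as progress, C8-C5 has made 21% of its change in bond order, and O9-C4 has made 16% of its change in bond order. In the calculation, on average the two forming bonds stand at 19% of their change in bond order. Where the saddle point lies on the path: the blind forecast that the transition state would be early holds: the transition state is early.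

What does it cost to reach this geometry? For the energies a convention comes in as well: energies are given in electronic energy at ωB97M-V/def2-TZVP//B3LYP-D3(BJ)/def2-SVP in the gas phase, unless something else is named, and a barrier is counted from the separated molecules. The end of the path is marked by a -87.0 kcal/mol reaction energy in electronic energy between the separate, relaxed molecules of the two sides at ωB97M-V/def2-TZVP//B3LYP-D3(BJ)/def2-SVP in the gas phase. Splitting the climb into its parts, the 17.5 kcal/mol of electronic energy to distort partner A, the 6.3 kcal/mol of electronic energy to distort partner B and the electronic interaction energy of -15.8 kcal/mol between them add up to the barrier of 8.0 kcal/mol in electronic energy above the separated molecules at B3LYP-D3(BJ)/def2-SVP in the gas phase. A continuum medium changes the picture in this way: going from the gas phase to the SMD (solvation model based on density) continuum model of toluene at B3LYP-D3(BJ)/def2-SVP, in electronic energy, raises the barrier, counted from the separated molecules, by 2.3 kcal/mol. For the second medium, going from the gas phase to the SMD (solvation model based on density) continuum model of acetonitrile at B3LYP-D3(BJ)/def2-SVP, in electronic energy, raises the barrier, counted from the separated molecules, by 3.0 kcal/mol.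

How high is the barrier with other functionals on the same geometries? One of them yields a barrier of 15.2 kcal/mol in electronic energy above the separated molecules at ωB97X-D/def2-TZVP//B3LYP-D3(BJ)/def2-SVP in the gas phase. The reference treatment arrives at a barrier of 13.1 kcal/mol in electronic energy above the separated molecules at ωB97M-V/def2-TZVP//B3LYP-D3(BJ)/def2-SVP in the gas phase. As for the height, the blind forecast of 14.5 kcal/mol for the barrier in electronic energy above the separated molecules at ωB97M-V/def2-TZVP//B3LYP-D3(BJ)/def2-SVP in the gas phase lies 1.4 kcal/mol over the calculated value and counts as a hit.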